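Which bonds change in the step `Fc1ccc([C:3]#[N+:7][CH2-:5])cc1.c1ccc([C:1]#[CH:2])nc1>>Fc1ccc([C:3]2=[N:7][CH2:5][C:1](c3ccccn3)=[CH:2]2)cc1`, and what barrier does it carry?

In `[CH2-:5][N+:7]#[C:3]c1ccc(F)cc1`, C3 carries a phenyl ring with a fluorine atom para to the point of attachment, and a triple bond joins C3 to N7, which bears the formal positive charge. N7 is bonded on its other side to C5, a methylene end with two hydrogens and the formal negative charge. In `[CH:2]#[C:1]c1ccccn1`, C1 carries a pyridine ring, attached through the ring carbon next to the ring nitrogen, and C2 is the terminal alkyne carbon with its one hydrogen.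

The step drawn here, read from left to right, is a 1,3-dipolar cycloaddition of a nitrile ylide to an alkyne.

Two bonds form. C3-C2 joins the carbon bearing the fluorophenyl ring to the terminal alkyne carbon, and C5-C1 joins the methylene carbon to the carbon bearing the pyridine ring. C2-C1, triple in the alkyne, is drawn double in the product. The carbon-nitrogen triple bond of the ylide is drawn double as well, and both formal charges are gone from the neutral product `Fc1ccc([C:3]2=[N:7][CH2:5][C:1](c3ccccn3)=[CH:2]2)cc1`. The new ring of this product has five members, one of them nitrogen. In it, C3 and C1 each bear their aromatic ring, C2 bears one hydrogen and C5 bears two.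

Geometries from B3LYP-D3(BJ)/def2-SVP; on them electronic energies in the gas phase, barriers from the separated molecules. +3.8 kcal/mol: by so much this step's barrier moves from B3LYP-D3(BJ)/def2-SVP, 2.1 kcal/mol, to ωB97M-V/def2-TZVP, 5.9 kcal/mol. The 143 steps of its class computed alike show +2.8 kcal/mol in the median for that change, eight of ten between +2.2 kcal/mol and +3.5 kcal/mol: this step lies over the upper end of that span. Take the barrier at B3LYP-D3(BJ)/def2-SVP of a next step computed alike and add the median of its class; the barrier at ωB97M-V/def2-TZVP should lie within 0.7 kcal/mol of that: of the steps counted, eight of ten or more bear that out. Taken as it is, this step's barrier at B3LYP-D3(BJ)/def2-SVP misses the one at ωB97M-V/def2-TZVP by 3.8 kcal/mol; the class's median added gives a sum of 4.9 kcal/mol, 1.0 kcal/mol away: outside the allowance. None of the 143 steps counted is this step.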